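`CC(=O)[C:8]#[N+:2][S-:6].CC(C)(C)[C:7]#[CH:9]`

Start with what hangs on the reacting atoms. An acetyl group sits directly on C8: its carbonyl carbon is bonded to C8 and also bears a methyl. In the other molecule a tert-butyl group sits on C7, and C9 at the end of the triple bond carries one hydrogen and nothing else. That makes one substituent per molecule.

The acetyl-bearing molecule, `CC(=O)[C:8]#[N+:2][S-:6]`, is a three-atom chain: C8 triple-bonded to N2, N2 singly bonded to S6, with a formal plus charge on N2 and a formal minus charge on S6. N2 and S6 bear no other group. The other molecule, `CC(C)(C)[C:7]#[CH:9]`, is tert-butylacetylene, with C7 triple-bonded to C9. The whole reaction as drawn: `CC(=O)[C:8]#[N+:2][S-:6].CC(C)(C)[C:7]#[CH:9]>>CC(=O)[c:8]1[n:2][s:6][cH:9][c:7]1C(C)(C)C`.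

C8-C7 forms and S6-C9 forms in the same step, so both ends of the three-atom chain attach to the two carbons of the triple bond: the carbon end to the tert-butyl-bearing carbon, the sulfur end to the hydrogen-bearing carbon. C8-N2 and C7-C9 remain links between the same atoms and end up as bonds of the ring.

The product `CC(=O)[c:8]1[n:2][s:6][cH:9][c:7]1C(C)(C)C` is an isothiazole: a five-membered ring of three carbons, one nitrogen and one sulfur, with the nitrogen and the sulfur as neighbours. Going round it: C8, N2, S6, C9, C7, and back to C8. The drawn product carries no formal charges. The acetyl group stays on C8, now a ring carbon bonded to N2 and C7. The tert-butyl group stays on C7, so the two groups end up on neighbouring ring carbons. C9 keeps its hydrogen and lies between C7 and S6 in the ring.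

A card of this reaction's class is counted over 59 reactions that we have computed ourselves, each with a path that joins its two ends; each is, as drawn, a 1,3-dipolar cycloaddition of a nitrile sulfide to an alkyne; all of them are computed here along the path that bonds the substituted carbon of the alkyne to the carbon end of the dipole, and vary in the group on the nitrile sulfide's carbon and in the group on the triple bond. The level is ωB97M-V/def2-TZVP//B3LYP-D3(BJ)/def2-SVP in the gas phase, the energies are electronic, and a barrier counts from the separated molecules. The card's median barrier is 6.8 kcal/mol, and eight of ten of its barriers lie between 5.0 kcal/mol and 13.3 kcal/mol. How far such an estimate carries, the members show: left out in turn and given the median of the others, they are missed by 3.2 kcal/mol on the mean; for 37% of them the estimate lies within two kcal/mol. Made without this reaction, the estimate is 6.8 kcal/mol. The calculation gives a barrier of 12.8 kcal/mol. This barrier lies inside the span in which eight of ten of the card's barriers lie. At 6.0 kcal/mol too low, the estimate's miss is larger than the card's mean error of 3.2 kcal/mol. At the saddle point, for C8-C7 the card's middle eight tenths run from 2.31 Å to 2.45 Å, the card's estimate is 2.40 Å, the calculated length 2.45 Å; for S6-C9 the card's middle eight tenths run from 2.55 Å to 2.75 Å, the card's estimate is 2.65 Å, the calculated length 2.67 Å. As judged by how far its bonds have changed, the saddle point is early.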